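`CC(=O)OCc1cccc(-[c:9]2[n:3][s:4][c:1](=O)[o:5]2)c1`

C9 bears an aryl ring, and that ring carries an acetoxymethyl group meta to C9. The other neighbours of C9 are N3 and O5, both in a five-membered ring. C1, the second carbon of that ring, carries a carbonyl oxygen and is bonded to S4 and O5, and S4 is joined to N3. The ring therefore runs C9, N3, S4, C1, O5 and back to C9. The ester carbonyl of the side chain lies outside the ring and takes no part in the bonds that change. The reaction as drawn is `CC(=O)OCc1cccc(-[c:9]2[n:3][s:4][c:1](=O)[o:5]2)c1>>CC(=O)OCc1cccc([C:9]#[N+:3][S-:4])c1.O=[C:1]=[O:5]`.

Reading across the arrow, the ring is gone. Two bonds break: C9-O5 and S4-C1. Those two bonds share no atom, so the ring falls into two fragments. One fragment is C1 with O5 and the carbonyl oxygen, which is carbon dioxide. C1-O5 rises to a double bond, so C1 ends with two double bonds to oxygen. The other fragment keeps the chain of C9, N3 and S4, with the aryl ring still on C9. C9-N3 is a double bond in the ring as drawn and a triple bond in the product. N3 carries a formal positive charge in the product, and S4, now at the end of the chain, carries a formal negative charge. The aryl ring and the acetoxymethyl group appear unchanged on both sides of the arrow. One molecule goes in, two come out, and no reagent appears. The question for anyone making this compound is how high the barrier of this one step stands.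

Energies are electronic, at B3LYP-D3(BJ)/def2-SVP; the barrier is counted from the minimum at the reactant end of the path; each number in a solvent rests on single points at the gas-phase geometries and is set against the gas phase; 0.5 kcal/mol or less counts as about the same. For this loss of carbon dioxide the calculation finds a barrier of 34.0 kcal/mol in the gas phase. C1 leaves with O5 and its carbonyl oxygen. With the conductor-like model, acetonitrile lowers the barrier by 1.2 kcal/mol; toluene lowers it by 0.6 kcal/mol. With SMD, acetonitrile lowers the barrier by 1.5 kcal/mol; toluene lowers it by 0.9 kcal/mol. S4 stays attached to N3 on both sides of the arrow. Which of the two continuum models is used, the conductor-like one or SMD, moves the barrier by no more than 0.5 kcal/mol for either solvent. Charges are IAO charges. The labelled atoms as drawn are the ring atoms C9, N3, S4, C1 and O5, and at them C9-O5 and S4-C1 break, and C9-N3 and C1-O5 gain bond order. The labelled atoms bear 0.21 e less charge, whatever its sign, at the transition state than at the reactant end of the path. Of every 100 steps computed alike whose labelled atoms bear over 0.10 e less charge, signs aside, at the transition state, acetonitrile in the conductor-like model lowers the barrier in 31, leaves it about the same in 35 and raises it in 34: this step is one of the 31 with the lower barrier; in SMD acetonitrile lowers this step's barrier. On the same geometries the more reliable ωB97M-V/def2-TZVP gives this step a gas-phase barrier of 41.7 kcal/mol.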